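The ring of reacting atoms at the transition state of `CS[C:6]([O:8][CH2:1][CH:9]=[CH2:2])=[CH2:4]>>CS[C:6](=[O:8])[CH2:4][CH2:2][CH:9]=[CH2:1]` has six members and the shape of a chair: C4, C6, O8, C1, C9 and C2.

How are these six atoms joined in the reactant? In `[CH2:2]=[CH:9][CH2:1][O:8][C:6](=[CH2:4])SC` they form an open chain. C4 is a methylene end, double-bonded to C6. C6 also carries O8 and the sulfur atom with its methyl group. O8 is bonded to the methylene carbon C1, C1 to the methine carbon C9, and C9 is double-bonded to C2, the other methylene end. C4 and C2, the two ends of the chain, share no bond in the reactant.

Which bond is new, and which is lost? C4-C2 forms and joins the two ends of the chain. O8-C1 breaks in the same step, in the middle of the chain. This leaves two three-atom units, C4, C6 and O8 on one side and C1, C9 and C2 on the other, now held by the new bond.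

What becomes of the double bonds? In the first unit, C6-O8 rises to a double bond and C4-C6 drops to a single bond. In the second unit, C1-C9 rises to a double bond and C9-C2 drops to a single bond.

What stands at the end of the step? In `[CH2:1]=[CH:9][CH2:2][CH2:4][C:6](=[O:8])SC`, C6 bears a carbonyl oxygen, O8, and keeps its sulfur atom with the methyl group, which makes a thioester group. C4 is bonded to C2, C2 to C9, and C9 is double-bonded to C1. The three-carbon unit has turned end for end: C1, once bound to oxygen, is the methylene end of the product.

How high is the barrier of this one step?

Energies are electronic, at B3LYP-D3(BJ)/def2-SVP; the barrier is counted from the minimum at the reactant end of the path; each number in a solvent rests on single points at the gas-phase geometries and is set against the gas phase; 0.5 kcal/mol or less counts as about the same.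

The calculation gives this rearrangement a barrier of 18.6 kcal/mol in the gas phase.

With the conductor-like model, acetonitrile lowers the barrier by 0.3 kcal/mol; toluene lowers it by 0.2 kcal/mol: both count as about the same as in the gas phase.

With SMD, acetonitrile lowers the barrier by 0.4 kcal/mol; toluene lowers it by 0.4 kcal/mol: both count as about the same as in the gas phase.

For each solvent the two continuum models, the conductor-like one and SMD, give barriers within 0.5 kcal/mol of each other.

Charges are IAO charges.

The labelled atoms are C4, C6, O8, C1, C9 and C2 as drawn: at them C4-C2 forms, O8-C1 breaks, C6-O8 rises to a double bond, C1-C9 rises to a double bond, C4-C6 drops to a single bond and C9-C2 drops to a single bond.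

The labelled atoms bear 0.15 e more charge, whatever its sign, at the transition state than at the reactant end of the path.

Of every 100 steps computed alike whose labelled atoms bear over 0.10 e more charge, signs aside, at the transition state, acetonitrile in the conductor-like model lowers the barrier in 64, leaves it about the same in 20 and raises it in 16: this step is one of the 20 with about the same barrier; in SMD acetonitrile leaves this step's barrier about the same.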